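Notes for later, one step only: `N#Cc1cccc([N:6]=[N+:2]=[N-:5])c1.C1CC1[C:1]#[CH:3]>>N#Cc1cccc(-[n:6]2[n:2][n:5][c:1](C3CC3)[cH:3]2)c1`. Start at the reacting atoms as drawn. N6 is the nitrogen attached to the benzene ring, and that ring carries a cyano group meta to N6. N2 is the middle nitrogen with the formal plus charge, and N5 is the end nitrogen with the formal minus charge; N5 has no substituent. On the other molecule, C1 bears the cyclopropyl ring, and C3 is the terminal carbon with its one hydrogen.

The step drawn here, read from left to right, is a 1,3-dipolar cycloaddition of an azide to an alkyne. Partner A is `N#Cc1cccc([N:6]=[N+:2]=[N-:5])c1`, which bears N2, N5 and N6, and partner B is `[CH:3]#[C:1]C1CC1`, which bears C1 and C3. Two bonds form: N6-C3 and N5-C1. The product is a ring of five atoms, three nitrogens and two carbons.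

Open questions. How far have the new bonds come at the saddle point, and is one of them further along? Which partner gives electrons? What does it cost to bend each partner into shape? How high is the climb, and where does the step end?

Geometry goes in front of any energy. The optimised saddle point has lengths of 2.23 Å for N6-C3 and 2.15 Å for N5-C1 at the transition state. For scale, the finished ring has N6-C3 measuring 1.37 Å at the product end of the path and N5-C1 measuring 1.37 Å. Bond orders put a figure on the same question, and charges are IAO charges and bond orders are Wiberg bond orders in the IAO basis, at B3LYP-D3(BJ)/def2-SVP. The saddle point carries an N6-C3 bond order of 0.26 at the transition state and an N5-C1 bond order of 0.30. Inside the partners, it has an N2-N5 bond order of 2.12 and a C3-C1 bond order of 2.50. N6-C3 has covered 21% of the way to its product bond order, and N5-C1 has covered 23% of the way to its product bond order. Now the two new bonds side by side: at the transition state, N5-C1 and N6-C3 are about equally far along. The path runs in one stage, and this is an early transition state.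

Next, the electrons and the cost. From here on, energies are given in electronic energy at M06-2X/def2-TZVP//B3LYP-D3(BJ)/def2-SVP in the gas phase and a barrier is counted from the complex of the two partners, unless something else is named. Which way do the frontier orbitals point? The gap from the HOMO of partner A to the LUMO of partner B at B3LYP-D3(BJ)/def2-SVP, 7.9 eV, is larger than the gap from the HOMO of partner B to the LUMO of partner A at B3LYP-D3(BJ)/def2-SVP, 4.8 eV. The charge flow at the saddle point reads the same way round: partner B has given up 0.06 e of charge at the transition state, and partner A has taken up 0.06 e of charge at the transition state.

What about bending each partner into shape? The electronic distortion energy of partner B at B3LYP-D3(BJ)/def2-SVP in the gas phase, 8.0 kcal/mol, is smaller than that of partner A, 19.2 kcal/mol. Once bent, the two partners meet with an electronic interaction energy of -12.8 kcal/mol between the two distorted partners at the transition state at B3LYP-D3(BJ)/def2-SVP in the gas phase.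

How high is the climb, then? The calculation gives a barrier of 27.2 kcal/mol at M06-2X/def2-TZVP//B3LYP-D3(BJ)/def2-SVP in the gas phase, in electronic energy, above the complex of the two partners. Where does the step end? The path closes with a reaction energy of -62.7 kcal/mol at M06-2X/def2-TZVP//B3LYP-D3(BJ)/def2-SVP in the gas phase, in electronic energy, between the minima at the two ends of the path.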